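The forecaster could see the drawn structures, the list of bonds that change, and the level and medium that were asked about; it could see no energy, no length and no bond order of the calculation. The reactant `[H]/N=C1/CCC[CH2:4][O:2]1` is a six-membered ring in which the ring oxygen O2 lies between the imine carbon and the methylene carbon C4. C4 carries the two hydrogens H4a and H4b. In the step `[H]/N=C1/CCC[CH2:4][O:2]1>>[H][H].[H]/N=C1/CCC[C-:4]=[O+:2]1` the bond C4-H4a breaks, the bond C4-H4b breaks, and the bond H4a-H4b forms. The product ring `[H]/N=C1/CCC[C-:4]=[O+:2]1` is drawn with a negative formal charge on C4 and a positive one on O2, and the reacting atoms C4, H4a and H4b make up a three-membered ring at the transition state.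

From these structures the forecaster reasoned that C4 would be left as a divalent carbon with a lone pair, supported by donation from a lone pair of the neighbouring oxygen. It reasoned that the step should cost much energy all the same, because two carbon-hydrogen bonds would be given up for a single bond between the hydrogens. The forecaster assumed that the reverse insertion into dihydrogen would have a barrier of its own, so that the forward barrier should lie somewhat above the reaction energy. For the geometry the forecaster pictured a product-like and unsymmetrical saddle point. The bond between the hydrogens was expected to be close to its final length, and one carbon-hydrogen bond was expected to be stretched more than the other, with H4a as the more detached hydrogen.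

Geometry comes before energy. In the reactant the calculation gives C4-H4a at 1.11 Å at the reactant end of the path and C4-H4b at 1.10 Å. The saddle point shows H4a-H4b at 0.91 Å and C4-H4a at 1.95 Å and C4-H4b at 1.35 Å at the transition state, and the free dihydrogen has H4a-H4b at 0.77 Å at the product end of the path. On the two bonds from carbon to hydrogen, C4-H4b at the transition state, 1.35 Å, is shorter than C4-H4a, 1.95 Å. For the electronic side of the description, the bond orders are of Wiberg's kind, in the IAO basis and the charges are IAO charges, at B3LYP-D3(BJ)/def2-SVP. By that count the bond order of C4-H4a at the transition state, 0.39, is smaller than that of C4-H4b, 0.47, and the calculation gives a bond order of 0.49 for H4a-H4b at the transition state. The bond to oxygen takes part as well, with a bond order of 1.22 for C4-O2. As to overall progress, the three forming and breaking bonds have made 54% of their change in bond order on average, and along the path the bonds change in one stage.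

For the energies, barriers are counted from the minimum at the reactant end of the path; unless something else is named they are given in electronic energy, in the gas phase, at ωB97M-V/def2-TZVP//B3LYP-D3(BJ)/def2-SVP. The calculation gives a reaction energy of 82.4 kcal/mol in electronic energy between the minima at the two ends of the path at ωB97M-V/def2-TZVP//B3LYP-D3(BJ)/def2-SVP in the gas phase. Across the three functionals, the same saddle point gives a barrier in electronic energy above the minimum at the reactant end of the path in the gas phase of 91.6 kcal/mol at B3LYP-D3(BJ)/def2-SVP, 97.4 kcal/mol at M06-2X/def2-TZVP and 95.2 kcal/mol at ωB97M-V/def2-TZVP.

The guesses can now be taken one at a time. On the height of the saddle point, the blind forecast of 86.0 kcal/mol for the barrier in electronic energy above the minimum at the reactant end of the path at ωB97M-V/def2-TZVP//B3LYP-D3(BJ)/def2-SVP in the gas phase came out 9.2 kcal/mol too low. On the new bond, the blind forecast of 0.95 Å for H4a-H4b at the transition state came out 0.04 Å too long, which counts as a hit. On the more detached hydrogen, the forecast of 1.45 Å for C4-H4a came out 0.50 Å too short. On the place of the saddle point along the path, the blind forecast that the transition state would be late does not hold: the transition state is central.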